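Take the groups around the reacting atoms of this step, `C/[C:3](N)=[CH:2]\[C@H:4](N)[N:6](C)N>>C[C@:3](N)(/[CH:2]=[CH:4]\N)[N:6](C)N`: C3 carries a methyl group and an amino group, C2 carries one hydrogen, and C4 carries one hydrogen, an amino group and N6, which bears a methyl group and an amino group of its own. The steps of its class are taken from two public data sets and computed anew: those in which the same pattern of bonds between the same elements forms, breaks and changes in order. So what do you have on the left? You have one open-chain molecule with a carbon-carbon double bond, C3-C2. C3 has no hydrogen on it, and C2 has one. C4 is a saturated carbon joined to two nitrogens, its amino nitrogen and N6, and it is a stereocentre as drawn. C2 links C4 to C3, so N6 starts on the carbon next but one to C3.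

Which bonds have to change? Read the two sides against each other, label by label. N6-C3 forms. C4-N6 breaks. C3-C2 drops to a single bond. C4-C2 rises to a double bond. What about the reacting atoms at the saddle point? There N6, C3, C2 and C4 form a ring of four atoms.

Does anything else change between the two sides? The hydrogens on C2 and C4 stay in place, and so do the methyl and amino groups on C3, the amino group on C4, and the methyl and amino groups on N6.

What is new in the product? C3 now bears four different groups, namely the methyl group, the amino group, N6 and C2, and it is the stereocentre as drawn. C4 now bears only its hydrogen and its amino group beside the new double bond to C2.

Both barriers are electronic energies in the gas phase, counted from the minimum at the reactant end of the path, on geometries from B3LYP-D3(BJ)/def2-SVP. 58.7 kcal/mol at M06-2X/def2-TZVP, 57.0 kcal/mol at ωB97M-V/def2-TZVP: this step's barrier moves by -1.7 kcal/mol between the two. In its class, 181 steps computed alike, the same change comes to -1.5 kcal/mol in the median and to between -2.2 kcal/mol and -0.9 kcal/mol in eight of ten: this step lies inside that span. For a next step of this class computed alike: add the class's median to the barrier at M06-2X/def2-TZVP and allow for 0.7 kcal/mol: in eight of ten or more of these steps the sum lay that near the barrier at ωB97M-V/def2-TZVP. For this step the sum is 57.2 kcal/mol and the barrier at ωB97M-V/def2-TZVP 57.0 kcal/mol: 0.2 kcal/mol apart, within the allowance; taken as it is, the barrier at M06-2X/def2-TZVP misses that at ωB97M-V/def2-TZVP by 1.7 kcal/mol; this step is one of the 181 steps counted.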